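Question: for the addition of `CC(C)=[N+]=[N-]` to `C=C(C)OC`, how does the computed barrier differ from one level of theory to another when all geometries are kept as optimised?

Answer. Start with the structures as drawn, `C[C:5](C)=[N+:1]=[N-:4].CO[C:9](C)=[CH2:6]>>CO[C@:9]1(C)[N:4]=[N:1][C:5](C)(C)[CH2:6]1`. In the diazo compound `C[C:5](C)=[N+:1]=[N-:4]`, C5 carries two methyl groups and is doubly bonded to N1, which bears the formal positive charge. N4 is the terminal nitrogen and bears the formal negative charge. In the alkene `CO[C:9](C)=[CH2:6]`, C6 is an unsubstituted methylene end, while C9 carries a methyl group and a methoxy group. The product `CO[C@:9]1(C)[N:4]=[N:1][C:5](C)(C)[CH2:6]1` is a five-membered ring with a nitrogen-nitrogen double bond. To reach it, C5-C6 forms and N4-C9 forms. C5-N1 drops to a single bond, and C6-C9 drops to a single bond. The carbon with the two methyl groups thus ends up next to the methylene carbon, and the terminal nitrogen ends up on the carbon with the methoxy group.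

The saddle point and the minima on both sides were optimised at B3LYP-D3(BJ)/def2-SVP; every other level is a single point on those geometries. Two things are open. How high is the barrier at the level of the geometries? What does each other level do to it? The convention comes before any energy: the level is B3LYP-D3(BJ)/def2-SVP in the gas phase and the energies are given in electronic energy, unless something else is named; a barrier is counted from the separated molecules.

The shifts come next, taken by level name. For the two levels that share the name of one method, in electronic energy in the gas phase, the change from B3LYP-D3(BJ)/def2-SVP to M06-2X/6-31G(d)//B3LYP-D3(BJ)/def2-SVP raises the barrier, counted from the separated molecules, by 1.8 kcal/mol. With the other basis set, in electronic energy in the gas phase, the change from B3LYP-D3(BJ)/def2-SVP to M06-2X/def2-TZVP//B3LYP-D3(BJ)/def2-SVP raises the barrier, counted from the separated molecules, by 5.5 kcal/mol. For the next pair of levels, in electronic energy in the gas phase, the change from B3LYP-D3(BJ)/def2-SVP to PBE0-D3(BJ)/def2-SVP//B3LYP-D3(BJ)/def2-SVP moves the barrier, counted from the separated molecules, by 0.1 kcal/mol, which counts as about the same. Again with the other basis set, in electronic energy in the gas phase, the change from B3LYP-D3(BJ)/def2-SVP to PBE0-D3(BJ)/def2-TZVP//B3LYP-D3(BJ)/def2-SVP raises the barrier, counted from the separated molecules, by 2.0 kcal/mol. For the one remaining level, in electronic energy in the gas phase, the change from B3LYP-D3(BJ)/def2-SVP to ωB97M-V/def2-TZVP//B3LYP-D3(BJ)/def2-SVP raises the barrier, counted from the separated molecules, by 3.7 kcal/mol.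

Now the barriers themselves, with the level of the geometries at the head and the others in the order just used: on the geometries optimised at B3LYP-D3(BJ)/def2-SVP, the saddle point's and those of the minima on both sides, the barrier in electronic energy above the separated molecules in the gas phase comes to 14.8 kcal/mol at B3LYP-D3(BJ)/def2-SVP, 16.6 kcal/mol at M06-2X/6-31G(d), 20.3 kcal/mol at M06-2X/def2-TZVP, 14.9 kcal/mol at PBE0-D3(BJ)/def2-SVP, 16.8 kcal/mol at PBE0-D3(BJ)/def2-TZVP and 18.5 kcal/mol at ωB97M-V/def2-TZVP.

What remains is the energy of the ring closure as a whole. The level of the geometries yields a reaction energy of -32.6 kcal/mol in electronic energy between the separate, relaxed molecules of the two sides at B3LYP-D3(BJ)/def2-SVP in the gas phase. The single points then give a reaction energy of -42.5 kcal/mol in electronic energy between the separate, relaxed molecules of the two sides at M06-2X/6-31G(d)//B3LYP-D3(BJ)/def2-SVP in the gas phase. Beside it stands a reaction energy of -35.4 kcal/mol in electronic energy between the separate, relaxed molecules of the two sides at M06-2X/def2-TZVP//B3LYP-D3(BJ)/def2-SVP in the gas phase. The next pair opens with a reaction energy of -40.0 kcal/mol in electronic energy between the separate, relaxed molecules of the two sides at PBE0-D3(BJ)/def2-SVP//B3LYP-D3(BJ)/def2-SVP in the gas phase. Its partner has a reaction energy of -37.2 kcal/mol in electronic energy between the separate, relaxed molecules of the two sides at PBE0-D3(BJ)/def2-TZVP//B3LYP-D3(BJ)/def2-SVP in the gas phase. The remaining level completes the set with a reaction energy of -40.0 kcal/mol in electronic energy between the separate, relaxed molecules of the two sides at ωB97M-V/def2-TZVP//B3LYP-D3(BJ)/def2-SVP in the gas phase.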